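`CC[C:4]#[N+:9][CH2-:6].c1cncc([C:8]#[CH:1])c1`

We start with the bonds to be made, C4-C8 and C6-C1, and we write the step out in full so that everyone can follow the labels: `CC[C:4]#[N+:9][CH2-:6].c1cncc([C:8]#[CH:1])c1>>CC[C:4]1=[N:9][CH2:6][CH:1]=[C:8]1c1cccnc1`. Both are new bonds, and the drawing shows neither of them on the left. What about bonds to be broken? The drawing has none that is lost outright, though C8-C1 and C4-N9 are triple on the left and double on the right. C4 carries the ethyl group and C8 carries the pyridine ring. The two partners end up joined at both ends, so the product has a five-membered ring.

The step drawn here, read from left to right, is a 1,3-dipolar cycloaddition of a nitrile ylide to an alkyne.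

Now our questions. Which number do we call the barrier of this step? How far apart do the kinds of energy place one and the same saddle point? And what happens when we keep the geometries and swap the level?

We need a convention before any number goes on the board: here the level is ωB97M-V/def2-TZVP//B3LYP-D3(BJ)/def2-SVP in the gas phase, energies are told in electronic energy and a barrier is measured from the separated molecules, save where something else is named. On that footing the calculation gives a barrier that comes to 6.3 kcal/mol above the separated molecules, in electronic energy at ωB97M-V/def2-TZVP//B3LYP-D3(BJ)/def2-SVP in the gas phase.

Now we walk through the kinds of energy. With the zero-point term included, we write down a barrier that comes to 6.8 kcal/mol above the separated molecules, in electronic energy with zero-point energy at ωB97M-V/def2-TZVP//B3LYP-D3(BJ)/def2-SVP in the gas phase. Enthalpy is the next line, and the barrier, counted from the separated molecules, moves by 0.4 kcal/mol when enthalpy takes the place of electronic energy at B3LYP-D3(BJ)/def2-SVP in the gas phase: the two values count as about the same. Free energy comes next, with every vibration harmonic, and the board carries a barrier that comes to 17.9 kcal/mol above the separated molecules, in free energy (harmonic, 1 atm) at ωB97M-V/def2-TZVP//B3LYP-D3(BJ)/def2-SVP in the gas phase. As a shift, the barrier, counted from the separated molecules, rises by 11.6 kcal/mol when free energy (harmonic, 1 atm) takes the place of electronic energy at B3LYP-D3(BJ)/def2-SVP in the gas phase.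

The treatment of low modes after Grimme places each vibration's entropy between that of a harmonic oscillator and that of a free rotor, the softer the vibration the closer to the rotor, while zero-point energy and enthalpy stay harmonic. Treated this way, the saddle point has a barrier that comes to 19.5 kcal/mol above the separated molecules, in free energy (low modes after Grimme, 1 atm) at ωB97M-V/def2-TZVP//B3LYP-D3(BJ)/def2-SVP in the gas phase.

The standard state is the last thing we vary. The harmonic line now becomes a barrier that comes to 16.0 kcal/mol above the separated molecules, in free energy (harmonic, 1 M) at ωB97M-V/def2-TZVP//B3LYP-D3(BJ)/def2-SVP in the gas phase. For the low-mode line we write a barrier that comes to 17.6 kcal/mol above the separated molecules, in free energy (low modes after Grimme, 1 M) at ωB97M-V/def2-TZVP//B3LYP-D3(BJ)/def2-SVP in the gas phase.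

Now we keep the geometries and go through the levels. Side by side, the barrier in electronic energy above the separated molecules in the gas phase, always with the saddle point and the minima on both sides as optimised at B3LYP-D3(BJ)/def2-SVP, comes to 3.2 kcal/mol at B3LYP-D3(BJ)/def2-SVP, 2.1 kcal/mol at B3LYP-D3(BJ)/6-31G(d), 4.7 kcal/mol at M06-2X/6-31G(d), 3.3 kcal/mol at PBE0-D3(BJ)/def2-TZVP and 6.3 kcal/mol at ωB97M-V/def2-TZVP. Line by line, set against B3LYP-D3(BJ)/def2-SVP, B3LYP-D3(BJ)/6-31G(d)//B3LYP-D3(BJ)/def2-SVP lowers the barrier, counted from the separated molecules, by 1.1 kcal/mol; both barriers are in electronic energy in the gas phase. Then, set against B3LYP-D3(BJ)/def2-SVP, M06-2X/6-31G(d)//B3LYP-D3(BJ)/def2-SVP raises the barrier, counted from the separated molecules, by 1.5 kcal/mol; both barriers are in electronic energy in the gas phase. And finally, set against B3LYP-D3(BJ)/def2-SVP, PBE0-D3(BJ)/def2-TZVP//B3LYP-D3(BJ)/def2-SVP moves the barrier, counted from the separated molecules, by 0.1 kcal/mol: the two values count as about the same; both barriers are in electronic energy in the gas phase.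

Where does the step lead? The path has a reaction energy that comes to -85.3 kcal/mol between the minima at the two ends of the path, in electronic energy at B3LYP-D3(BJ)/def2-SVP in the gas phase. It also has a reaction energy that comes to -90.6 kcal/mol between the minima at the two ends of the path, in electronic energy at ωB97M-V/def2-TZVP//B3LYP-D3(BJ)/def2-SVP in the gas phase.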